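The question is which bonds change in the step `c1ccc([C@H:1]2O[CH2:3][CH:7]=[CH:5]2)nc1>>c1ccc(-[c:1]2o[cH:3][cH:7][cH:5]2)nc1.[H][H]`, and how high its barrier is.

The reactant `[CH:7]1=[CH:5][C@@H:1](c2ccccn2)O[CH2:3]1` has a five-membered ring of four carbons and one oxygen. C1 stands next to the ring oxygen and carries H1 and the pyridine ring, which is joined through the pyridine carbon beside its nitrogen. C3 stands on the other side of the same oxygen and is a methylene carbon: it carries H3 and one further hydrogen. C5 is bonded to C1 and C7 is bonded to C3. C5 and C7 share the one carbon-carbon double bond of the ring, and each has a hydrogen of its own. C1 is a stereocentre.

The products are `c1ccc(-[c:1]2[cH:5][cH:7][cH:3]o2)nc1` and `[H][H]`. Set side by side, the drawn structures show two hydrogens leaving the ring, one from each carbon beside the oxygen. H1-C1 breaks. C3-H3 breaks. H1-H3 forms, and it joins two hydrogens whose carbons are linked through the oxygen and are not bonded to each other. In the product C1 carries no hydrogen and C3 carries one. The ring carbons rearrange their bonds: C1-C5 rises to a double bond, C7-C3 rises to a double bond, and C5-C7 drops to a single bond. The ring keeps its five atoms and both of its carbon-oxygen bonds, and it is drawn as a furan ring with the pyridine ring on the carbon next to oxygen. The bonds of the pyridine ring stay as drawn, and C1 is no stereocentre in the product. What remains to ask is how high the saddle point lies on the way from the reactant to these two products.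

Energies are electronic, at B3LYP-D3(BJ)/def2-SVP; the barrier is counted from the minimum at the reactant end of the path; each number in a solvent rests on single points at the gas-phase geometries and is set against the gas phase; 0.5 kcal/mol or less counts as about the same. For this step the calculation finds a barrier of 48.7 kcal/mol in the gas phase. None of the four media moves the barrier by more than 0.5 kcal/mol: acetonitrile up 0.3 in the conductor-like model and up 0.3 in SMD, toluene up 0.2 and up 0.3: all four count as about the same as in the gas phase. By charge is meant the IAO charge. The named atoms as drawn are H1, H3, C1, C3, C5 and C7: H1-C1 and C3-H3 break, H1-H3 forms, C1-C5 and C7-C3 rise to double bonds, and C5-C7 drops to a single bond. The named atoms bear 0.18 e less charge, whatever its sign, at the transition state than at the reactant end of the path. In every 100 of the 7,221 steps computed alike whose named atoms bear over 0.10 e less charge, signs aside, at the transition state, acetonitrile in the conductor-like model lowers the barrier in 31, raises it in 32 and leaves it about the same in 37: this step belongs to the 37 with about the same barrier; in SMD acetonitrile leaves this step's barrier about the same.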